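`Br[c:7]1o[cH:6][cH:9][cH:2]1.COC(OC)[CH:1]=[O:8]`

The ring in which the bonds change has six atoms: C7, C2, C9 and C6 from the bromide, O8 and C1 from the aldehyde. The step as drawn is `Br[c:7]1o[cH:6][cH:9][cH:2]1.COC(OC)[CH:1]=[O:8]>>COC(OC)[C@@H:1]1[C@@:7]2(Br)O[C@H:6]([CH:9]=[CH:2]2)[O:8]1`. The step drawn here, read from left to right, is a hetero-Diels-Alder reaction of a diene with a heterodienophile.

Reading the drawing atom by atom, C7 carries the bromine and C6 carries a hydrogen, and both are bonded to the ring oxygen. C1 is the aldehyde carbon, and it bears the dimethoxymethyl group. C7-C1 forms, and C6-O8 forms. C1-O8 drops to a single bond, C7-C2 and C9-C6 drop to single bonds, and C2-C9 rises to a double bond. In the product, C7 and C6 are joined by three bridges: the old ring oxygen, the pair C1 and O8, and the pair C2 and C9. The transition state is endo, with the dimethoxymethyl group as the reference.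

Anyone planning a route likes to quote one number for a barrier, yet this saddle point carries several, all correct. How high is the climb, and from which starting point is it counted? Energies are given in electronic energy at ωB97M-V/def2-TZVP//B3LYP-D3(BJ)/def2-SVP in the gas phase and a barrier is counted from the separated molecules, unless something else is named. On that count, the calculation gives a 21.2 kcal/mol barrier in electronic energy above the separated molecules at ωB97M-V/def2-TZVP//B3LYP-D3(BJ)/def2-SVP in the gas phase.

With the two molecules already lying together, the same saddle point carries a 25.4 kcal/mol barrier in electronic energy above the complex of the two partners at ωB97M-V/def2-TZVP//B3LYP-D3(BJ)/def2-SVP in the gas phase. The gap between the two zeros can also be read at the level of the geometries: counted from the complex of the two partners the barrier in electronic energy at B3LYP-D3(BJ)/def2-SVP in the gas phase is 5.7 kcal/mol higher than counted from the separated molecules. The depth of the complex is no sharp number here: in a double-zeta basis close partners borrow each other's basis functions, and that lowers both the complex and the transition state by a few kcal/mol against the separated molecules.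

Now hold the structures fixed and change the method. What happens to the height? One set of structures, the saddle point and the minima on both sides as optimised at B3LYP-D3(BJ)/def2-SVP, gives a barrier in electronic energy above the separated molecules in the gas phase of 19.9 kcal/mol at B3LYP-D3(BJ)/def2-SVP, 19.1 kcal/mol at M06-2X/6-31G(d), 16.6 kcal/mol at PBE0-D3(BJ)/def2-SVP, 19.0 kcal/mol at PBE0-D3(BJ)/def2-TZVP and 21.2 kcal/mol at ωB97M-V/def2-TZVP. Taking the shifts one at a time, going from B3LYP-D3(BJ)/def2-SVP to M06-2X/6-31G(d)//B3LYP-D3(BJ)/def2-SVP, in electronic energy in the gas phase, moves the barrier, counted from the separated molecules, by 0.8 kcal/mol: the two values count as about the same. Next, going from B3LYP-D3(BJ)/def2-SVP to PBE0-D3(BJ)/def2-SVP//B3LYP-D3(BJ)/def2-SVP, in electronic energy in the gas phase, lowers the barrier, counted from the separated molecules, by 3.3 kcal/mol. Then, going from B3LYP-D3(BJ)/def2-SVP to PBE0-D3(BJ)/def2-TZVP//B3LYP-D3(BJ)/def2-SVP, in electronic energy in the gas phase, moves the barrier, counted from the separated molecules, by 0.9 kcal/mol: the two values count as about the same.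

Where does the step lead, once the bridged product `COC(OC)[C@H]1O[C@H]2C=C[C@]1(Br)O2` has closed? The path ends with a reaction energy that comes to 7.1 kcal/mol in electronic energy between the minima at the two ends of the path at B3LYP-D3(BJ)/def2-SVP in the gas phase. The step shows a reaction energy that comes to 1.0 kcal/mol in electronic energy between the minima at the two ends of the path at ωB97M-V/def2-TZVP//B3LYP-D3(BJ)/def2-SVP in the gas phase.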